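The groups next to the reacting atoms are the first thing to read in `CC(=O)/[CH:4]=[N+:9](/C)[O-:6].c1ccc(C[C:7]#[CH:8])nc1>>CC(=O)[C@@H:4]1[N:9](C)[O:6][CH:8]=[C:7]1Cc1ccccn1`. C4 carries an acetyl group and one hydrogen, and it is double-bonded to N9, which carries a methyl group and O6. In the other molecule, C8 is the bare end of the triple bond, with one hydrogen. C7 carries a methylene group that leads to a pyridine ring, joined at the ring carbon beside the ring nitrogen.

As drawn, from left to right, this step is a 1,3-dipolar cycloaddition of a nitrone to an alkyne.

C4-C7 forms and O6-C8 forms, and a ring closes with five atoms: C4, N9, O6, C8 and C7. C4-N9 drops to a single bond, and C7-C8 drops to a double bond. That gives `CC(=O)[C@H:4]1[C:7](Cc2ccccn2)=[CH:8][O:6][N:9]1C`, with the methylene group on C7 beside C4, and a hydrogen on C8, which is now bonded to O6. The saddle point in the calculation is s-trans: the carbonyl oxygen of the acetyl group lies on the side of its bond to C4 away from the double bond C4-N9.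

The forecaster reasoned that the acetyl group should bring the barrier down compared with a nitrone that lacks it. It reasoned that an alkyne should be a poorer partner than an alkene and should push the barrier back up. The forecaster thought that trading two pi bonds for two sigma bonds should make the step run downhill. It expected the weak nitrogen-oxygen bond kept in the ring to give some of that energy back.

Now for the numbers: energies are given in electronic energy at ωB97M-V/def2-TZVP//B3LYP-D3(BJ)/def2-SVP in the gas phase and a barrier is counted from the separated molecules, unless something else is named. The calculation gives an 11.5 kcal/mol barrier in electronic energy above the separated molecules at ωB97M-V/def2-TZVP//B3LYP-D3(BJ)/def2-SVP in the gas phase. The blind forecast of 21.5 kcal/mol for the barrier in electronic energy above the separated molecules at ωB97M-V/def2-TZVP//B3LYP-D3(BJ)/def2-SVP in the gas phase was 10.0 kcal/mol too high.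

Keeping those geometries and changing the method, the barrier in electronic energy above the separated molecules in the gas phase, always with the saddle point and the minima on both sides as optimised at B3LYP-D3(BJ)/def2-SVP, comes to 6.5 kcal/mol at B3LYP-D3(BJ)/def2-SVP, 6.1 kcal/mol at B3LYP-D3(BJ)/6-31G(d), 5.3 kcal/mol at PBE0-D3(BJ)/def2-SVP and 11.5 kcal/mol at ωB97M-V/def2-TZVP. For a change of basis set alone, from B3LYP-D3(BJ)/def2-SVP to B3LYP-D3(BJ)/6-31G(d)//B3LYP-D3(BJ)/def2-SVP the barrier, counted from the separated molecules, moves by 0.4 kcal/mol: the two values count as about the same; both barriers are in electronic energy in the gas phase. For a change of functional alone, from B3LYP-D3(BJ)/def2-SVP to PBE0-D3(BJ)/def2-SVP//B3LYP-D3(BJ)/def2-SVP the barrier, counted from the separated molecules, falls by 1.2 kcal/mol; both barriers are in electronic energy in the gas phase.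

Solvent comes last, and toluene is the one to take up at the start: going from the gas phase to a conductor-like polarizable continuum model of toluene at B3LYP-D3(BJ)/def2-SVP, in electronic energy, raises the barrier, counted from the separated molecules, by 2.7 kcal/mol, and going from the gas phase to the SMD (solvation model based on density) continuum model of toluene at B3LYP-D3(BJ)/def2-SVP, in electronic energy, raises the barrier, counted from the separated molecules, by 2.8 kcal/mol. Acetonitrile is the other solvent in the calculation: going from the gas phase to a conductor-like polarizable continuum model of acetonitrile at B3LYP-D3(BJ)/def2-SVP, in electronic energy, raises the barrier, counted from the separated molecules, by 4.9 kcal/mol, and going from the gas phase to the SMD (solvation model based on density) continuum model of acetonitrile at B3LYP-D3(BJ)/def2-SVP, in electronic energy, raises the barrier, counted from the separated molecules, by 4.7 kcal/mol.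

That leaves the place where the step leads. The step has a reaction energy that comes to -37.5 kcal/mol in electronic energy between the minima at the two ends of the path at B3LYP-D3(BJ)/def2-SVP in the gas phase. It also has a reaction energy that comes to -42.4 kcal/mol in electronic energy between the minima at the two ends of the path at ωB97M-V/def2-TZVP//B3LYP-D3(BJ)/def2-SVP in the gas phase. The calculation reports a reaction energy that comes to -50.3 kcal/mol in electronic energy between the separate, relaxed molecules of the two sides at ωB97M-V/def2-TZVP//B3LYP-D3(BJ)/def2-SVP in the gas phase. The blind forecast of -36.0 kcal/mol for the reaction energy in electronic energy between the separate, relaxed molecules of the two sides at ωB97M-V/def2-TZVP//B3LYP-D3(BJ)/def2-SVP in the gas phase was 14.3 kcal/mol too high.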